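`C[S:1]C1=CC(=O)C=CC1=O.C[C:3](=[O:6])[O:9][OH:5]`

Look at what sits on the reacting atoms before anything else. S1 carries a methyl group and a carbon of a quinone ring, and that ring bears two carbonyl groups. O5 is the outer oxygen of a peroxide unit: it holds H5 and is joined to O9, and O9 sits on C3. C3 also carries the carbonyl oxygen O6 and a methyl group. Here is the step as drawn, so keep your eye on those labels: `C[S:1]C1=CC(=O)C=CC1=O.C[C:3](=[O:6])[O:9][OH:5]>>C[S@:1](C1=CC(=O)C=CC1=O)=[O:5].C[C:3]([OH:6])=[O:9]`.

The step drawn here, read from left to right, is an oxidation of a sulfide or thiophene at sulfur by a peracid.

The barrier is computed for the neutral sulfide and the neutral peracid in the gas phase, so it gives no rate, and this step alone does not show how a sulfide compares with its sulfoxide.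

Which bonds must change? You can read that off the two sides. S1-O5 forms and H5-O6 forms, while O5-O9 breaks and O5-H5 breaks. In the acid that leaves, C3-O6 drops to a single bond and O9-C3 rises to a double bond.

Now, what would you expect from the structures alone? The forecaster pictured a single cyclic transition state. It reasoned that the sulfur lone pair attacks O5 while H5 migrates to O6. It assumed that the gas phase would not punish this motion badly. The forecaster reasoned that the quinone ring pulls density out of the lone pair. That should make sulfur a poorer nucleophile than in a simple dialkyl sulfide, and it should raise the barrier above that of a plain thioether. The forecaster argued that the peracid would remain a potent electrophile. For the energy of the whole step, the forecaster reasoned from bond bookkeeping. It expected a weak oxygen-oxygen bond to be traded for a strong sulfur-oxygen bond. It thought that the ring would weaken the sulfoxide somewhat, and it expected a strongly exothermic step, tempered slightly compared with a dialkyl case.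

So how high is the climb? First fix the terms: here the level is ωB97M-V/def2-TZVP//B3LYP-D3(BJ)/def2-SVP in the gas phase, energies are told in electronic energy and a barrier is measured from the complex of the two partners, save where something else is named. The calculation gives a barrier of 28.8 kcal/mol at ωB97M-V/def2-TZVP//B3LYP-D3(BJ)/def2-SVP in the gas phase, in electronic energy, above the complex of the two partners. The blind forecast of 15.0 kcal/mol for the barrier in electronic energy above the complex of the two partners at ωB97M-V/def2-TZVP//B3LYP-D3(BJ)/def2-SVP in the gas phase came out 13.8 kcal/mol too low.

What happens when you change the kind of energy on that same saddle point? Start with the vibrations. Zero-point energy is the vibrational energy that a molecule keeps even at absolute zero. With that term included, you have a barrier of 27.2 kcal/mol at ωB97M-V/def2-TZVP//B3LYP-D3(BJ)/def2-SVP in the gas phase, in electronic energy with zero-point energy, above the complex of the two partners. Enthalpy comes next, as a barrier of 26.9 kcal/mol at ωB97M-V/def2-TZVP//B3LYP-D3(BJ)/def2-SVP in the gas phase, in enthalpy, above the complex of the two partners. Free energy then appears as a barrier of 26.6 kcal/mol at ωB97M-V/def2-TZVP//B3LYP-D3(BJ)/def2-SVP in the gas phase, in free energy (harmonic, 1 atm), above the complex of the two partners. Give the low modes their own treatment and you have a barrier of 27.1 kcal/mol at ωB97M-V/def2-TZVP//B3LYP-D3(BJ)/def2-SVP in the gas phase, in free energy (low modes after Grimme, 1 atm), above the complex of the two partners. Then switch the standard state, and the entry becomes a barrier of 26.6 kcal/mol at ωB97M-V/def2-TZVP//B3LYP-D3(BJ)/def2-SVP in the gas phase, in free energy (harmonic, 1 M), above the complex of the two partners. With both choices made, you reach a barrier of 27.1 kcal/mol at ωB97M-V/def2-TZVP//B3LYP-D3(BJ)/def2-SVP in the gas phase, in free energy (low modes after Grimme, 1 M), above the complex of the two partners.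

Now keep the structures and change the method. Level after level on the same structures (the saddle point and the minima on both sides, from B3LYP-D3(BJ)/def2-SVP), the barrier in electronic energy above the complex of the two partners in the gas phase reads 23.1 kcal/mol at B3LYP-D3(BJ)/def2-SVP, 19.0 kcal/mol at B3LYP/6-31G(d), 32.5 kcal/mol at M06-2X/6-311+G(d,p), 28.1 kcal/mol at ωB97X-D/6-311+G(d,p) and 28.8 kcal/mol at ωB97M-V/def2-TZVP.

Take the shifts one at a time, each against the method that made the geometry. From B3LYP-D3(BJ)/def2-SVP to B3LYP/6-31G(d)//B3LYP-D3(BJ)/def2-SVP the barrier, counted from the complex of the two partners, falls by 4.1 kcal/mol; both barriers are in electronic energy in the gas phase. From B3LYP-D3(BJ)/def2-SVP to ωB97X-D/6-311+G(d,p)//B3LYP-D3(BJ)/def2-SVP the barrier, counted from the complex of the two partners, rises by 5.0 kcal/mol; both barriers are in electronic energy in the gas phase. From B3LYP-D3(BJ)/def2-SVP to M06-2X/6-311+G(d,p)//B3LYP-D3(BJ)/def2-SVP the barrier, counted from the complex of the two partners, rises by 9.4 kcal/mol; both barriers are in electronic energy in the gas phase.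

And where does the step lead? The path ends with a reaction energy of -27.6 kcal/mol at B3LYP-D3(BJ)/def2-SVP in the gas phase, in electronic energy, between the minima at the two ends of the path. It also has a reaction energy of -38.1 kcal/mol at ωB97M-V/def2-TZVP//B3LYP-D3(BJ)/def2-SVP in the gas phase, in electronic energy, between the minima at the two ends of the path. The blind forecast of -50.0 kcal/mol for the reaction energy in electronic energy between the minima at the two ends of the path at ωB97M-V/def2-TZVP//B3LYP-D3(BJ)/def2-SVP in the gas phase came out 11.9 kcal/mol too low.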